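In `C=[CH:6]/[N+:9]([NH-:1])=[CH:8]/C>>C=[CH:6][NH:1]/[N:9]=[CH:8]\C`, N1-C6 forms and C6-N9 breaks. Sorted by what happens to the bonds, this step stands with steps that start from one molecule, from two public data sets, recomputed at one level, in which likewise a carbon-nitrogen bond forms and a carbon-nitrogen bond breaks. In the steps of one class the same bonds change and the same ones share an atom; the members have at most 9 non-hydrogen atoms.

What is the reactant? It is a single open-chain molecule of six non-hydrogen atoms, four carbons and two nitrogens, and the drawing holds no ring. The two nitrogens, N1 and N9, are bonded to each other and carry opposite formal charges, which cancel over the molecule.

What sits at N9? This nitrogen carries the formal positive charge and has three neighbours: N1, C6 and C8. It is joined to C6 by a single bond and to C8 by a double bond. C8 bears one hydrogen and a methyl group.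

What sits at N1? This nitrogen carries the formal negative charge. Besides N9, its only neighbour is one hydrogen.

What is C6? It is the inner carbon of a vinyl group, with one hydrogen and a double bond to a methylene end that has no label. C6 is the atom shared by both bonds named at the start: the vinyl group passes from N9 to the neighbouring N1.

What is new in the product? Its drawing has no formal charges. N1 now bears the vinyl group through C6, one hydrogen and N9, while N9 bears only N1 and the double bond to C8.

Both barriers count from the minimum at the reactant end of the path, at B3LYP-D3(BJ)/def2-SVP, with geometries and harmonic frequencies of that level, as an ideal gas at 298.15 K and 1 atm; in this class one molecule passes through the saddle point. To the electronic barrier are added the changes in zero-point energy and thermal enthalpy and the entropy term, which is minus the temperature times the change in entropy. This step's barrier is 49.1 kcal/mol in electronic energy and 47.4 kcal/mol in free energy: a correction of -1.7 kcal/mol. The class is counted over 49 steps: their median correction is -1.8 kcal/mol, and four in five of them fall between -3.2 kcal/mol and -1.0 kcal/mol; the step told here lies inside that range. With only the electronic barrier of a further step in hand: take off 1.8 kcal/mol, keep 1.4 kcal/mol as margin; at least four of five counted steps lay inside. Applied here the rule yields 47.3 kcal/mol, the calculation 47.4 kcal/mol; that leaves 0.1 kcal/mol, which is inside the margin.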